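The question is how high the barrier of `C/[N:8]=[CH:5]\C.O[CH2:1][NH:9][NH2:7]>>C[NH:8][CH:5](C)[CH2:1]O.[H]/[N:7]=[N:9]\[H]` stands and what its transition state looks like.

At first sight the forecaster pictured a concerted group transfer in one cyclic motion. Partner A is `[NH2:7][NH:9][CH2:1]O`, which bears C1, H7, N7 and N9, and partner B is `C/[CH:5]=[N:8]\C`, which bears C5 and N8. As drawn, two bonds form, C1-C5 and H7-N8, and two break, C1-N9 and N7-H7; N9-N7 rises to a double bond and C5-N8 drops to a single bond. The reacting atoms form a ring of six atoms at the transition state, running through C1, C5, N8, H7, N7 and N9.

Partner B should be a good acceptor for this pattern, with N8 basic enough to take up the hydrogen and C5 electrophilic enough to take up the carbon. The hydroxyl group on C1 should help as C1-N9 lengthens. The forecaster argued that a carbon moving between two heavy atoms would be much harder than a hydrogen transfer. It judged that this heavy-atom motion would be the costly part of the barrier. For that reason the hydrogen transfer should run slightly ahead. H7 should sit roughly midway between N7 and N8, a little closer to N7, with the new bond clearly forming. The carbon migration should still be incomplete at that point. The forecaster concluded that the transition state would be central.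

The calculation now takes over, beginning with the hydrogen that travels between the two nitrogens. The old bond starts with N7-H7 measuring 1.03 Å at the reactant end of the path, and the saddle point has N7-H7 measuring 1.46 Å at the transition state. The forecast of 1.22 Å for N7-H7 came out 0.24 Å too short. On the receiving nitrogen, the optimised structure has H7-N8 measuring 1.13 Å, against H7-N8 measuring 1.02 Å at the product end of the path. The blind forecast of 1.33 Å for H7-N8 at the transition state came out 0.20 Å too long. The heavy atoms come next. The bond that breaks shows C1-N9 measuring 1.45 Å at the reactant end of the path and then C1-N9 measuring 2.19 Å at the transition state. The bond that forms shows C1-C5 measuring 2.54 Å, against C1-C5 measuring 1.54 Å at the product end of the path.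

How far has each bond come? By bond order is meant the Wiberg bond order in the IAO basis, by charge the IAO charge, at B3LYP-D3(BJ)/def2-SVP. For the hydrogen, N7-H7 has covered 66% of the way to its product bond order at the transition state, and H7-N8 has covered 63% of the way to its product bond order. For the carbon, C1-N9 has covered 58% of the way to its product bond order, and C1-C5 has covered 24% of the way to its product bond order. In bond order, the bond order of H7-N8 at the transition state, 0.60, is larger than that of C1-C5, 0.23, and the bond order of N7-H7 at the transition state, 0.30, is smaller than that of C1-N9, 0.43. The two remaining bonds of the ring show a bond order of 1.50 for N9-N7 at the transition state and a bond order of 1.55 for C5-N8. Between the partners, partner B has given up 0.16 e of charge at the transition state, and partner A has taken up 0.16 e of charge at the transition state. Along the path the bonds change in one stage, and the four forming and breaking bonds have made 53% of their change in bond order on average at the transition state. The blind forecast that the transition state would be central holds: the transition state is central.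

The energy of this arrangement remains to be settled. What follows is electronic energy at ωB97M-V/def2-TZVP on geometries from B3LYP-D3(BJ)/def2-SVP in the gas phase wherever nothing else is named, with each barrier counted from the complex of the two partners. Looking at the two partners one at a time, the electronic distortion energy of partner B at B3LYP-D3(BJ)/def2-SVP in the gas phase, 4.7 kcal/mol, is smaller than that of partner A, 113.1 kcal/mol. Against that cost stands an electronic interaction energy of -51.9 kcal/mol between the two distorted partners at the transition state at B3LYP-D3(BJ)/def2-SVP in the gas phase. The step as a whole carries a reaction energy of 8.1 kcal/mol in electronic energy between the minima at the two ends of the path at ωB97M-V/def2-TZVP//B3LYP-D3(BJ)/def2-SVP in the gas phase. For the height of the saddle point itself, keeping the structures of the saddle point and of the minima on both sides as B3LYP-D3(BJ)/def2-SVP gave them, the barrier in electronic energy above the complex of the two partners in the gas phase is 72.0 kcal/mol at B3LYP-D3(BJ)/def2-SVP, 83.4 kcal/mol at M06-2X/def2-TZVP and 84.3 kcal/mol at ωB97M-V/def2-TZVP. The blind forecast of 34.0 kcal/mol for the barrier in electronic energy above the complex of the two partners at ωB97M-V/def2-TZVP//B3LYP-D3(BJ)/def2-SVP in the gas phase came out 50.3 kcal/mol too low.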